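The forecaster's first thought on seeing `COC(=O)[C:5](S(C)(=O)=O)=[N+:7]=[N-:2].Br[C:3]#[CH:9]>>COC(=O)[C@:5]1(S(C)(=O)=O)[N:7]=[N:2][CH:9]=[C:3]1Br` went to C5, which it pictured as drained of electron density by the ester group and the methylsulfonyl group. As drawn, from left to right, this step is a 1,3-dipolar cycloaddition of a diazo compound to an alkyne. Partner A is `COC(=O)[C:5](=[N+:7]=[N-:2])S(C)(=O)=O`, which bears N2, C5 and N7, and partner B is `[CH:9]#[C:3]Br`, which bears C3 and C9. Partner A carries both of those groups on C5, and its diazo unit runs from C5 through N7 to N2. Partner B is a two-carbon alkyne with bromine on C3 and hydrogen on C9. The drawn product is a five-membered ring of C5, N7, N2, C9 and C3, with C5 now quaternary and the bromine still on C3. Two bonds form, C5-C3 and N2-C9, while C5-N7 drops to a single bond and C3-C9 drops from a triple to a double bond.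

The forecaster reasoned that the pull of the two groups would make the terminal nitrogen N2 markedly electrophilic. It thought the same pull would blunt the nucleophilicity of the diazo carbon. The bromine on C3 was thought to polarise the alkyne and to leave C9 as its more electron-rich end. The forecaster judged both partners to be electron-poor; it expected a mediocre frontier-orbital pairing, and the barrier should carry the cost of that pairing. The forecaster expected N2 reaching for C9 to be the main interaction, so N2-C9 should be the shorter forming bond and C5-C3 should stay the longer one. Both forming bonds should still be distant from their final values at the saddle point, and the transition state should lie early on the path.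

What does the optimised saddle point look like? The calculation locates it with a single imaginary frequency of 471i cm-1, and the path runs in one stage. How long are the new ring bonds there? The finished ring has a C5-C3 distance of 1.49 Å at the product end of the path, and the saddle point has a C5-C3 distance of 2.31 Å at the transition state. The forecast of 2.40 Å for C5-C3 was 0.09 Å too long, which counts as a hit. The other new ring bond comes out with an N2-C9 distance of 1.41 Å at the product end of the path, and the saddle point has an N2-C9 distance of 2.18 Å at the transition state. The forecast of 2.25 Å for N2-C9 was 0.07 Å too long, which counts as a hit.

The next question is how far the bonds have come. For this, by bond order is meant the Wiberg bond order in the IAO basis, by charge the IAO charge, at B3LYP-D3(BJ)/def2-SVP. The bond order of C5-C3 at the transition state, 0.28, and that of N2-C9, 0.31, are about the same. The bonds of the diazo unit and the alkyne stand at a bond order of 1.25 for C5-N7 at the transition state, a bond order of 2.51 for C3-C9 and a bond order of 2.30 for N7-N2. C5-C3 has covered 28% of the way to its product bond order, and N2-C9 has covered 27% of the way to its product bond order. The two forming bonds have made 28% of their change in bond order on average. The blind forecast that the transition state would be early holds: the saddle point is early. At the transition state, C5-C3 and N2-C9 are about equally far along, and of the stretching of the two forming bonds in the imaginary mode, C5-C3 makes up 54%.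

There remains the height of the step. What follows is electronic energy at ωB97M-V/def2-TZVP on geometries from B3LYP-D3(BJ)/def2-SVP in the gas phase, with each barrier counted from the complex of the two partners, wherever nothing else is named. On the frontier orbitals of the two partners, the gap from the HOMO of partner B to the LUMO of partner A at B3LYP-D3(BJ)/def2-SVP, 4.7 eV, is smaller than the gap from the HOMO of partner A to the LUMO of partner B at B3LYP-D3(BJ)/def2-SVP, 7.5 eV. The step as a whole comes with a reaction energy that comes to -40.4 kcal/mol between the minima at the two ends of the path, in electronic energy at ωB97M-V/def2-TZVP//B3LYP-D3(BJ)/def2-SVP in the gas phase. Turning to the barrier, one set of structures, the saddle point and the minima on both sides as optimised at B3LYP-D3(BJ)/def2-SVP, gives a barrier in electronic energy above the complex of the two partners in the gas phase of 24.4 kcal/mol at B3LYP-D3(BJ)/def2-SVP, 23.0 kcal/mol at B3LYP-D3(BJ)/6-31G(d), 26.2 kcal/mol at B3LYP-D3(BJ)/def2-TZVP, 25.4 kcal/mol at PBE0-D3(BJ)/def2-TZVP and 28.2 kcal/mol at ωB97M-V/def2-TZVP. The blind forecast of 20.0 kcal/mol for the barrier in electronic energy above the complex of the two partners at ωB97M-V/def2-TZVP//B3LYP-D3(BJ)/def2-SVP in the gas phase was 8.2 kcal/mol too low.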